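Look at the two alkynes first. In `C[C:7]#[C:9]C(OC)OC` the triple bond C9-C7 has a methyl group on C7 and a dimethoxymethyl group on C9, which is one carbon bearing a hydrogen and two methoxy groups. In `C[C:7]#[C:9]c1ccc(C)cc1` C7 has the same methyl group, and C9 carries a 4-methylphenyl group, a six-membered ring with its own methyl group at the para position. The partner in both reactions is `[CH:2]#[N+:6][CH2-:4]`, in which N6 stands between C2 and C4, with a formal plus charge on N6 and a formal minus charge on C4. For the first member the reaction as drawn is `[CH:2]#[N+:6][CH2-:4].COC(OC)[C:9]#[C:7]C>>COC(OC)[C:9]1=[C:7](C)[CH2:4][N:6]=[CH:2]1`. C2-C9 forms and C4-C7 forms, so a five-membered ring closes through C2, N6, C4, C7 and C9. The one group that differs sits directly on C9, an atom that gains a bond.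

The forecaster reasoned that the barrier would depend mainly on how well the alkyne accepts electron density and how well the group on C9 carries negative charge. It expected the 4-methylphenyl group to spread that charge through conjugation with the triple bond. The dimethoxymethyl group should pull electrons through its sigma bonds but could not spread charge in that way. The forecaster concluded that the 4-methylphenyl member would have the lower barrier. It expected the pull of the two oxygens to keep the gap between the members from growing.

Energies are given in electronic energy at ωB97M-V/def2-TZVP//B3LYP-D3(BJ)/def2-SVP in the gas phase, unless something else is named, and a barrier is counted from the complex of the two partners. As to the order of the two members, the blind forecast that the 4-methylphenyl member would have the lower barrier does not hold: the barrier in electronic energy above the complex of the two partners at ωB97M-V/def2-TZVP//B3LYP-D3(BJ)/def2-SVP in the gas phase for the 4-methylphenyl member, 16.8 kcal/mol, is higher than that for the dimethoxymethyl member, 12.9 kcal/mol. The blind forecast of 2.0 kcal/mol for the gap by which the 4-methylphenyl member would lie below the other, both barriers taken in electronic energy above the complex of the two partners at ωB97M-V/def2-TZVP//B3LYP-D3(BJ)/def2-SVP in the gas phase, came out 5.9 kcal/mol too large. Going from the dimethoxymethyl group to the 4-methylphenyl group on C9, the barrier in electronic energy above the complex of the two partners at ωB97M-V/def2-TZVP//B3LYP-D3(BJ)/def2-SVP in the gas phase of the 4-methylphenyl member lies 3.9 kcal/mol above that of the dimethoxymethyl member.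

Now to each transition state. By bond order is meant the Wiberg bond order in the IAO basis, at B3LYP-D3(BJ)/def2-SVP. The bond to ask about is C2-C9, at the atom with the changed group, and then C4-C7, its partner in closing the ring. How far have these two bonds come? The two members are about the same in the mean share of their change in bond order that the two forming bonds have made, the share of its change in bond order that C2-C9 has made and the share of its change in bond order that C4-C7 has made, all at the transition state. For the dimethoxymethyl member on its own, at the transition state of the dimethoxymethyl member, C4-C7 and C2-C9 are about equally far along. Along the path, the transition state is early in both members. On how evenly the two bonds change, the synchronicity at the transition state of the dimethoxymethyl member, 0.99, is larger than that at the transition state of the 4-methylphenyl member, 0.86.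

The step ends in the ring products `COC(OC)C1=C(C)CN=C1` and `CC1=C(c2ccc(C)cc2)C=NC1`. For these end points, the reaction energy in electronic energy between the minima at the two ends of the path at ωB97M-V/def2-TZVP//B3LYP-D3(BJ)/def2-SVP in the gas phase for the 4-methylphenyl member, -88.8 kcal/mol, is higher than that for the dimethoxymethyl member, -92.4 kcal/mol.

One last pair of barriers comes from the method used for the geometries. There the dimethoxymethyl member has a 12.4 kcal/mol barrier in electronic energy above the complex of the two partners at B3LYP-D3(BJ)/def2-SVP in the gas phase for the dimethoxymethyl member. Beside it, the 4-methylphenyl member has a 15.9 kcal/mol barrier in electronic energy above the complex of the two partners at B3LYP-D3(BJ)/def2-SVP in the gas phase for the 4-methylphenyl member.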